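Nothing here is taken on trust, so begin with what is drawn. `C[Se@:3](=[O:2])[C@@:8]1(C2OCCO2)CCC[CH2:9]1>>C[Se:3][OH:2].C1C[C:8](C2OCCO2)=[CH:9]C1` The reactant holds a five-membered carbon ring and, attached to it, a second five-membered ring that contains two oxygens. The ring carbon C8 bears no hydrogen: it is bonded to the selenium Se3 and to the carbon that lies between the two oxygens of the second ring. Se3 carries a methyl group and the oxygen O2. Next to C8 in the carbon ring stands C9, a methylene carbon, and one of its two hydrogens is H9. Read as a chain, O2 is bonded to Se3, Se3 to C8, C8 to C9 and C9 to H9. On the right of the arrow, the former H9 sits on O2, and Se3 has left the carbon ring. The drawing demands this much: H9-O2 forms, H9-C9 breaks and C8-Se3 breaks, while C9-C8 rises to a double bond and Se3-O2 drops to a single bond. A drawing gives no distance and no energy, so those have to come from the calculation.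

The step drawn here, read from left to right, is a selenoxide syn elimination.

Before any number is trusted, the terms must be fixed: the level is B3LYP-D3(BJ)/def2-SVP in the gas phase, the energies are given in electronic energy and a barrier is counted from the minimum at the reactant end of the path, unless something else is named. In the same way, bond orders are Wiberg bond orders in the IAO basis and charges are IAO charges.

Take H9 and Se3 on the climb: how far is H9 from O2, and how much bond order remains in C8-Se3? 24% of the way along the stretch of the path in which the bonds change, the electronic energy at B3LYP-D3(BJ)/def2-SVP in the gas phase lies 7.3 kcal/mol above the minimum at the reactant end of the path; H9-O2 measures 1.78 Å (bond order 0.10), H9-C9 measures 1.12 Å (0.83), C8-Se3 measures 2.33 Å (0.65).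

Where does the top of the climb lie? The transition state comes at 52% of the stretch of the path in which the bonds change.

How high is that top at each of the two levels? The calculation gives a 15.8 kcal/mol barrier in electronic energy above the minimum at the reactant end of the path at B3LYP-D3(BJ)/def2-SVP in the gas phase. Beside it stands a 23.3 kcal/mol barrier in electronic energy above the minimum at the reactant end of the path at ωB97M-V/def2-TZVP//B3LYP-D3(BJ)/def2-SVP in the gas phase.

And at that top, what have H9-O2, H9-C9 and C8-Se3 become? 52% of the way along the stretch of the path in which the bonds change, the electronic energy at B3LYP-D3(BJ)/def2-SVP in the gas phase lies 15.8 kcal/mol above the minimum at the reactant end of the path; H9-O2 measures 1.29 Å (bond order 0.40), H9-C9 measures 1.32 Å (0.48), C8-Se3 measures 2.52 Å (0.39). At 52% of that stretch the path is not yet at its end: the energy there lies 25.0 kcal/mol above the minimum at the product end of the path. The step carries a -9.2 kcal/mol reaction energy in electronic energy between the minima at the two ends of the path at B3LYP-D3(BJ)/def2-SVP in the gas phase.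

Do H9-C9 and H9-O2 change one after the other, or as a pair? Along the path H9-C9 and H9-O2 change together, and H9-C9 and H9-O2 are about equally far along at the transition state.

By what point of the stretch has C8-Se3 made half of its change? C8-Se3 has made half of its change by 53% of the stretch of the path in which the bonds change.

Over all three bonds, how far has the change gone at the transition state? The three forming and breaking bonds have made 49% of their change in bond order at the transition state, on average: by that measure (under 40% early, over 60% late) it is central; where it lies on the way, in per cent of the stretch, is another measure. The path has a single stage.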